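Reading the drawing first, `C=[N:4][CH2:2][O:7][C:1](=C)NC>>[O:7]=[CH2:2].C=[N:4][C:1](=C)NC`: C1 carries a methylene end by a double bond and a methylamino group, C2 is a methylene group between O7 and N4, and N4 carries a methylene end of its own by a double bond.

In this step, as in every member of its class, a carbon-nitrogen bond forms, a carbon-nitrogen bond breaks, a carbon-oxygen bond breaks and a carbon-oxygen single bond becomes a double bond; the members are steps that start from one molecule, all from two public data sets and recomputed here. Membership goes by the changing bonds and by which of them share an atom, not by what else the molecule bears; the largest member has 10 non-hydrogen atoms.

The reactant is one open chain with a single oxygen, O7, an ether link between C1 and C2. N4 is an imine nitrogen, and C2 ties it to that oxygen. C1 therefore holds oxygen and nitrogen at once, O7 and the methylamino nitrogen, and that nitrogen stands outside the reacting atoms. At the saddle point C1, O7, C2 and N4 form a ring of four atoms. Two bonds break: C1-O7 breaks and C2-N4 breaks, which cuts the chain into two molecules. One bond forms: C1-N4 is the new bond. C2-O7 rises to a double bond. One product is formaldehyde, where C2 bears only O7 and its two hydrogens. In the other product C1 bears N4 where O7 stood, and the new bond now links the two atoms that carry the methylene ends.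

In this class one molecule passes through the saddle point; level, geometries and harmonic frequencies: B3LYP-D3(BJ)/def2-SVP, gas phase; both barriers count from the minimum at the reactant end of the path. At absolute zero the vibrations still hold energy, the zero-point energy; its change up to the saddle point corrects the electronic barrier. With zero-point energy the barrier of this step reads 55.8 kcal/mol, in electronic energy 58.1 kcal/mol: they differ by the correction, -2.3 kcal/mol. Among 123 steps of this class the correction runs from -2.9 kcal/mol to -1.2 kcal/mol in four cases of five, with -1.9 kcal/mol as its median; the step told here lies inside that range. An estimate for a further step of the class: its electronic barrier with 1.9 kcal/mol taken off, give or take 1.0 kcal/mol; at least four counted steps in five bear that out. 58.1 kcal/mol less 1.9 kcal/mol leaves 56.2 kcal/mol; computed: 55.8 kcal/mol; the gap, 0.4 kcal/mol, lies inside the margin.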